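What is on the page? The drawing is `C[C:1](O)=[O:2].[H]/N=[C:9](\N)[N:6](C)N>>[H]/N=[C:9](\N)[O:2][C:1](C)(O)[N:6](C)N`. The carbon C1 of the acid carries a methyl group and a hydroxyl group, and it is double-bonded to O2. The carbon C9 of the other molecule carries three nitrogens: one doubly bonded with a hydrogen on it, one amino group, and N6. That N6 carries a methyl group and an amino group of its own.

What does the drawing demand? Comparing the two sides, N6-C1 forms and C9-O2 forms, N6-C9 breaks, and C1-O2 drops to a single bond. The atom C1 ends with four neighbours: the methyl carbon, the hydroxyl oxygen, O2 and N6. The atom O2 now bridges C1 and C9. The nitrogen N6 keeps its methyl and amino groups while it trades C9 for C1, and C9 keeps its other two nitrogens. The reacting atoms C1, O2, C9 and N6 make a ring of four atoms at the transition state. Only this much can be read off; everything else has to be earned.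

What might one foresee from these structures alone? The forecaster judged the product to be weakly stabilised. It expected an uphill step and a late transition state resembling the product. The forecaster argued that the nitrogens on C9 would donate into it and leave O2 a sluggish attacker. It reasoned that N6 would be only a moderate leaving group and a moderate nucleophile. It thought that the hydroxyl group would make C1 only modestly electrophilic. The forecaster concluded that nothing would give strong assistance to a four-centre exchange with no proton relay. It reasoned that O2 should reach C9 with the N6-C9 bond still largely intact. N6 would swing over to C1 only as C9 became tetrahedral. C9-O2 was thus expected to change before N6-C9. The forecaster concluded that the path would run in two stages, with a distinct second phase for the nitrogen transfer.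

Each of those claims needs a number, and a number needs terms. First the count itself: barriers are counted from the complex of the two partners; unless something else is named they are given in electronic energy, in the gas phase, at B3LYP-D3(BJ)/def2-SVP. For the state of each bond, by bond order is meant the Wiberg bond order in the IAO basis.

What stands where at a point on the climb? The things to watch are the three distances at N6-C1, C9-O2 and N6-C9, with the energy alongside them. Along the computed path, at 25% of the stretch of the path in which the bonds change the electronic energy at B3LYP-D3(BJ)/def2-SVP in the gas phase is 45.2 kcal/mol above the complex of the two partners, with N6-C1 at 1.85 Å (bond order 0.41), C9-O2 at 2.14 Å (0.09), N6-C9 at 1.51 Å (0.89).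

How high is the top? The calculation gives a 55.6 kcal/mol barrier in electronic energy above the complex of the two partners at B3LYP-D3(BJ)/def2-SVP in the gas phase. Beside it stands a 50.4 kcal/mol barrier in electronic energy above the complex of the two partners at ωB97M-V/def2-TZVP//B3LYP-D3(BJ)/def2-SVP in the gas phase. The blind forecast of 40.0 kcal/mol for the barrier in electronic energy above the complex of the two partners at B3LYP-D3(BJ)/def2-SVP in the gas phase lies 15.6 kcal/mol under the calculated value.

A height alone says nothing about where the top stands, so where is it? The transition state lies at 45% of the stretch of the path in which the bonds change. In terms of position, the blind forecast that the transition state would be late does not hold: judged by how far the bond changes have come, the transition state is central. Which bonds are ahead at that top? At the transition state, N6-C1 is further along than C9-O2, and N6-C1 is further along than N6-C9 at the transition state.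

Do the bonds move as one, or does one run in front across the whole stretch? Along the path N6-C9 lags behind N6-C1. Each bond can be timed on its own: N6-C1 reaches half of its change at 30% of the stretch of the path in which the bonds change; C9-O2 reaches half of its change at 49% of that stretch; N6-C9 reaches half of its change at 55% of that stretch. The guess that N6 would swing over to C1 only as C9 became tetrahedral does not hold: N6-C1 forms ahead of C9-O2. Turning to the sequence, the blind forecast that C9-O2 would change before N6-C9 along the path has the numbers leaning in its favour: they put C9-O2 ahead of N6-C9, though not by enough on every measure for a firm call. The forecast that the path would run in two stages does not hold: the path has a single stage.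

What is left of the old bond where the stretch closes, and how firm are the new ones? Computed along the path, at 100% of the stretch of the path in which the bonds change the electronic energy at B3LYP-D3(BJ)/def2-SVP in the gas phase is 27.1 kcal/mol above the complex of the two partners, with N6-C1 at 1.45 Å (bond order 0.98), C9-O2 at 1.36 Å (1.02), N6-C9 at 2.47 Å (0.02). At 100% of that stretch the path is not yet at its end: the energy there lies 9.7 kcal/mol above the minimum at the product end of the path. The step carries a reaction energy of 17.4 kcal/mol in electronic energy between the minima at the two ends of the path at B3LYP-D3(BJ)/def2-SVP in the gas phase.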